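Start with the groups in `CC(=O)[C:8]#[N+:9][O-:1].C[Si](C)(C)[C:7]#[CH:4]>>CC(=O)[c:8]1[n:9][o:1][c:7]([Si](C)(C)C)[cH:4]1`. C8 carries an acetyl group and is triple-bonded to N9, and N9 in turn holds O1; N9 bears the formal plus charge and O1 the formal minus. On the alkyne, C7 carries a trimethylsilyl group, and C4 at the other end carries a single hydrogen. The step drawn here, read from left to right, is a 1,3-dipolar cycloaddition of a nitrile oxide to an alkyne.

The nitrile oxide brings a chain of three reacting atoms, C8, N9 and O1, with its ends at C8 and O1. The alkyne brings two, C4 and C7. Two bonds form, each joining one end of the chain to one alkyne carbon. C8-C4 is the new carbon-carbon bond: it joins the carbon with the acetyl group to the carbon with the hydrogen. O1-C7 is the new carbon-oxygen bond: it joins the oxygen to the carbon with the silicon. Worth keeping straight for later: the silyl carbon pairs with the oxygen end, and the hydrogen-bearing carbon pairs with the acetyl-bearing end. C8-N9 drops to a double bond, and C4-C7 drops to a double bond. No bond breaks as drawn. At the saddle point the reacting atoms form a ring of five atoms. The new feature of the product is a five-membered ring closed by the two new bonds, with the formal charges gone; the acetyl group, the trimethylsilyl group and the hydrogen stay on C8, C7 and C4.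

Both barriers are electronic energies in the gas phase, counted from the complex of the two partners, on geometries from B3LYP-D3(BJ)/def2-SVP. From the separated molecules this step's barrier at B3LYP-D3(BJ)/def2-SVP reads 1.5 kcal/mol; they first bind to a complex 8.0 kcal/mol below them, and from that complex the barriers here are counted. The depth of the complex is no sharp number here: in a double-zeta basis close partners borrow each other's basis functions, and that lowers both the complex and the transition state by a few kcal/mol against the separated molecules. 9.5 kcal/mol at B3LYP-D3(BJ)/def2-SVP, 12.4 kcal/mol at ωB97M-V/def2-TZVP: this step's barrier moves by +2.9 kcal/mol between the two. Of its class 122 steps are computed alike: for them that move has a median of +2.2 kcal/mol, and eight of ten lie between +0.8 kcal/mol and +3.1 kcal/mol: this step lies inside that span. Add the class's median to a barrier at B3LYP-D3(BJ)/def2-SVP: in eight of ten or more of these steps the sum lay within 1.4 kcal/mol of the barrier at ωB97M-V/def2-TZVP; on a next step of the class allow for as much. This step's own sum, 11.7 kcal/mol, misses its barrier at ωB97M-V/def2-TZVP by 0.7 kcal/mol: within the allowance; with nothing added the two barriers lie 2.9 kcal/mol apart; this step is itself among the 122 steps counted.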